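What can be read off the drawing before any energy is asked for? The ring of `Cl[c:5]1[cH:3][cH:9][cH:4]o1` has five atoms, one of them oxygen, and carries chlorine on C5, while C4 at the other side of the oxygen bears only hydrogen. In `C/[CH:6]=[CH:2]\C#N` the double bond C6-C2 has a methyl group on C6 and a cyano group on C2, both on the same side. The product `C[C@H:6]1[C@@H:2](C#N)[C@H:4]2[CH:9]=[CH:3][C@:5]1(Cl)O2` tells what must happen: C5-C6 forms, C4-C2 forms, C6-C2 drops to a single bond, and C3-C9 rises to a double bond. The reacting atoms make a ring of six at the transition state, and the path is the endo one.

How high should the climb be? The forecaster reasoned that the cyano group would make the alkene a willing partner for a ring whose oxygen pushes electrons toward it. It thought that the chlorine would neither help nor hurt much. The forecaster argued that the ring must give up its cyclic stabilisation, which should make the barrier higher and the release of energy smaller than for an open-chain diene. It expected the methyl group and the chlorine, meeting at one new bond, to add something to the barrier. The reaction energy should come out negative, the forecaster thought, with the bicyclic frame taking back part of what the new single bonds supply.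

A number needs its convention: energies are given in electronic energy at ωB97M-V/def2-TZVP//B3LYP-D3(BJ)/def2-SVP in the gas phase, unless something else is named, and a barrier is counted from the separated molecules. The saddle point then stands as a 19.8 kcal/mol barrier in electronic energy above the separated molecules at ωB97M-V/def2-TZVP//B3LYP-D3(BJ)/def2-SVP in the gas phase. On the height of that climb, the blind forecast of 20.0 kcal/mol for the barrier in electronic energy above the separated molecules at ωB97M-V/def2-TZVP//B3LYP-D3(BJ)/def2-SVP in the gas phase came out 0.2 kcal/mol too high, which counts as a hit. Between the two sides the calculation finds a reaction energy in electronic energy between the separate, relaxed molecules of the two sides at ωB97M-V/def2-TZVP//B3LYP-D3(BJ)/def2-SVP in the gas phase that comes to -15.6 kcal/mol. The blind forecast of -14.0 kcal/mol for the reaction energy in electronic energy between the separate, relaxed molecules of the two sides at ωB97M-V/def2-TZVP//B3LYP-D3(BJ)/def2-SVP in the gas phase came out 1.6 kcal/mol too high, which counts as a hit.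

Is that one barrier the whole answer? Zero-point energy is the vibrational energy that a molecule keeps even in its lowest state. With it included comes a 21.0 kcal/mol barrier in electronic energy with zero-point energy above the separated molecules at ωB97M-V/def2-TZVP//B3LYP-D3(BJ)/def2-SVP in the gas phase. As for enthalpy, going from electronic energy to enthalpy at B3LYP-D3(BJ)/def2-SVP in the gas phase moves the barrier, counted from the separated molecules, by 0.5 kcal/mol, which counts as about the same. The free energy brings a 34.6 kcal/mol barrier in free energy (harmonic, 1 atm) above the separated molecules at ωB97M-V/def2-TZVP//B3LYP-D3(BJ)/def2-SVP in the gas phase. Treating the low modes differently yields a 34.9 kcal/mol barrier in free energy (low modes after Grimme, 1 atm) above the separated molecules at ωB97M-V/def2-TZVP//B3LYP-D3(BJ)/def2-SVP in the gas phase, and the other standard state yields a 33.0 kcal/mol barrier in free energy (low modes after Grimme, 1 M) above the separated molecules at ωB97M-V/def2-TZVP//B3LYP-D3(BJ)/def2-SVP in the gas phase.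

What remains to be known is the dependence on the level: on the geometries optimised at B3LYP-D3(BJ)/def2-SVP, the saddle point's and those of the minima on both sides, the barrier in electronic energy above the separated molecules in the gas phase comes to 16.4 kcal/mol at B3LYP-D3(BJ)/def2-SVP, 25.8 kcal/mol at B3LYP/6-31G(d), 20.6 kcal/mol at B3LYP-D3(BJ)/def2-TZVP, 22.6 kcal/mol at ωB97X-D/def2-TZVP and 19.8 kcal/mol at ωB97M-V/def2-TZVP.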